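What do the drawn structures alone say about this step? The reactant `C/[CH:6]=[C:9](\C)[C:1](O)=[CH2:3]` is an open chain of four reacting carbons. C3 is a terminal methylene end. Its neighbour C1 carries the hydroxyl group. C9 carries a methyl group, and C6 carries a methyl group and one hydrogen. In the product `C[C@@H:6]1[CH2:3][C:1](O)=[C:9]1C` the same carbons are joined into a four-membered ring, with the hydroxyl group still on C1 and the methyl groups still on C9 and C6.

Which bonds have to change for that? C6-C3 forms, and it is the one new bond. C1-C3 drops to a single bond. C1-C9 rises to a double bond. C9-C6 drops to a single bond. At the saddle point the reacting atoms form a ring of four atoms.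

None of this tells how high the barrier is, and a barrier is always a barrier at some level. So what has to be fixed before any number means something? The convention comes in here: energies are given in electronic energy at B3LYP-D3(BJ)/def2-SVP in the gas phase, unless something else is named, and a barrier is counted from the minimum at the reactant end of the path. The saddle point and the minima on both sides of it were optimised at B3LYP-D3(BJ)/def2-SVP; every other level is a single point on those structures.

How high is the climb at the geometry's own level, and where does the product end lie? For the ring closure the calculation finds a barrier of 40.1 kcal/mol in electronic energy above the minimum at the reactant end of the path at B3LYP-D3(BJ)/def2-SVP in the gas phase. Across the step it has a 6.1 kcal/mol reaction energy in electronic energy between the minima at the two ends of the path at B3LYP-D3(BJ)/def2-SVP in the gas phase.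

What does the number do once the dispersion term is taken out? The single points then return a barrier of 40.3 kcal/mol in electronic energy above the minimum at the reactant end of the path at B3LYP/def2-SVP//B3LYP-D3(BJ)/def2-SVP in the gas phase, beside a 5.8 kcal/mol reaction energy in electronic energy between the minima at the two ends of the path at B3LYP/def2-SVP//B3LYP-D3(BJ)/def2-SVP in the gas phase. On the term itself, at B3LYP-D3(BJ)/def2-SVP, in electronic energy, the D3(BJ) dispersion term moves the barrier, counted from the minimum at the reactant end of the path, by 0.2 kcal/mol, which counts as about the same.

What happens on going to M06-2X/def2-TZVP? Here the computed values are a barrier of 42.2 kcal/mol in electronic energy above the minimum at the reactant end of the path at M06-2X/def2-TZVP//B3LYP-D3(BJ)/def2-SVP in the gas phase and a 5.6 kcal/mol reaction energy in electronic energy between the minima at the two ends of the path at M06-2X/def2-TZVP//B3LYP-D3(BJ)/def2-SVP in the gas phase. As for the shift, set against B3LYP-D3(BJ)/def2-SVP, M06-2X/def2-TZVP//B3LYP-D3(BJ)/def2-SVP raises the barrier, counted from the minimum at the reactant end of the path, by 2.1 kcal/mol, both in electronic energy in the gas phase.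

And the remaining level? It yields a barrier of 41.0 kcal/mol in electronic energy above the minimum at the reactant end of the path at ωB97M-V/def2-TZVP//B3LYP-D3(BJ)/def2-SVP in the gas phase, along with a 4.4 kcal/mol reaction energy in electronic energy between the minima at the two ends of the path at ωB97M-V/def2-TZVP//B3LYP-D3(BJ)/def2-SVP in the gas phase. Set against B3LYP-D3(BJ)/def2-SVP, ωB97M-V/def2-TZVP//B3LYP-D3(BJ)/def2-SVP moves the barrier, counted from the minimum at the reactant end of the path, by 0.9 kcal/mol, which counts as about the same, both in electronic energy in the gas phase.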